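Ring first. In `Br/[CH:5]=[CH:2]/[CH:1]=[CH2:7].Clc1ccccc1[CH:6]=[O:3]>>Clc1ccccc1[C@H:6]1[C@H:5](Br)[CH:2]=[CH:1][CH2:7][O:3]1` the reacting atoms C5, C2, C1, C7, O3 and C6 make a ring of six. I walk round it. Two bonds form: C5-C6 and C7-O3. C6-O3 drops to a single bond. C5-C2 and C1-C7 drop to single bonds as well, and C2-C1 rises to a double bond. The bromine stays on C5, and the product is a six-membered ring holding one oxygen.

Now the one change. The diene `[CH2:7]=[CH:1]/[CH:2]=[CH:5]/Br` stands in both reactions. The partner is an aldehyde: `[O:3]=[CH:6]c1ccccc1Cl` in one reaction, `N#Cc1cccc([CH:6]=[O:3])c1` in the other. The group on C6 is what differs, 2-chlorophenyl against 3-cyanophenyl. C6 is an atom that gets a new bond, C5-C6. The varied group sits directly on it.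

I write down what is open. What happens to the barrier? What happens to the new bond at C6? Does the other new bond respond? Where does the step end? I leave those open and go to the energies.

One convention before any number: unless the sentence names something else, read every energy as electronic energy at ωB97M-V/def2-TZVP on geometries from B3LYP-D3(BJ)/def2-SVP in the gas phase and every barrier as measured from the separated molecules. The members are compared by their exo transition states, and the endo ones are left out. Now the barrier. In the calculation, from the 2-chlorophenyl member to the 3-cyanophenyl member the barrier in electronic energy above the separated molecules at ωB97M-V/def2-TZVP//B3LYP-D3(BJ)/def2-SVP in the gas phase goes down by 1.4 kcal/mol, from 27.4 kcal/mol to 26.0 kcal/mol.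

Now the two transition states. A second convention: by bond order is meant the Wiberg bond order in the IAO basis, by charge the IAO charge, at B3LYP-D3(BJ)/def2-SVP.

The group stands on C6. The next bond to ask about is C5-C6. How long is it in each member? Side by side, C5-C6 at the transition state of the 2-chlorophenyl member, 2.15 Å, is shorter than that bond at the transition state of the 3-cyanophenyl member, 2.19 Å.

Now C7-O3, at the other end of the ring. The optimised structures show 2.15 Å for C5-C6 and 1.91 Å for C7-O3 at the transition state of the 2-chlorophenyl member, and 2.19 Å for C5-C6 and 1.89 Å for C7-O3 at the transition state of the 3-cyanophenyl member. I add the charges on the reacting atoms and compare the pair. Across the pair, the two members are about the same in the C7-O3 distance, the charge on C5, the charge on C7, the charge on C6 and the charge on O3, all at the transition state. I take that as the finding and move on.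

How evenly do the two new bonds form in the 2-chlorophenyl member? C7-O3 and C5-C6 are about equally far along at the transition state of the 2-chlorophenyl member.

Where does the saddle point lie on the path? The transition state is central in both members.

Next, the end of the step. The two products are `Clc1ccccc1[C@@H]1OCC=C[C@H]1Br` and `N#Cc1cccc([C@H]2OCC=C[C@@H]2Br)c1`. For these, the computed result is that the reaction energy in electronic energy between the separate, relaxed molecules of the two sides at ωB97M-V/def2-TZVP//B3LYP-D3(BJ)/def2-SVP in the gas phase for the 2-chlorophenyl member, -26.4 kcal/mol, and that for the 3-cyanophenyl member, -26.6 kcal/mol, are about the same.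

Last, I set the second pair of barriers beside the first. Here, as computed, the barrier in electronic energy above the separated molecules at B3LYP-D3(BJ)/def2-SVP in the gas phase for the 2-chlorophenyl member, 21.5 kcal/mol, is higher than that for the 3-cyanophenyl member, 20.0 kcal/mol.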